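`[CH2:8]=[CH:1][CH:4]=[CH2:2].C[C:6]1=[CH:5]CCC1=O`

Look at the ring of atoms in which the bonds change: C8, C1, C4, C2, C5 and C6, a ring of six reacting atoms at the saddle point, which the calculation finds in the endo arrangement. Where do these atoms come from? Four belong to the diene `[CH2:8]=[CH:1][CH:4]=[CH2:2]`. The other two belong to `C[C:6]1=[CH:5]CCC1=O`, where C6 bears the methyl group and lies next to the carbonyl carbon, and C5 is its partner in the ring double bond.

Now read the changes off the drawings. C8-C6 forms and C2-C5 forms. C8-C1 drops to a single bond, C4-C2 drops to a single bond, and C6-C5 drops to a single bond. C1-C4 rises to a double bond. What do you get? The bicyclic ketone `C[C@@]12CC=CC[C@@H]1CCC2=O`, with a new carbocycle joined to the old one along the carbon-carbon bond that was the double bond of the enone.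

So what is left open? How high is the barrier, how much energy does the step release, and what happens to these numbers when the level is exchanged while the geometries stay as they were optimised? You need a convention before any energy is named: unless something else is named, an energy here is an electronic energy at B3LYP-D3(BJ)/def2-SVP in the gas phase, and a barrier is counted from the separated molecules.

Start with the geometries' own level, where the step has a barrier in electronic energy above the separated molecules at B3LYP-D3(BJ)/def2-SVP in the gas phase that comes to 15.0 kcal/mol. For the whole step you have a reaction energy of -37.8 kcal/mol in electronic energy between the separate, relaxed molecules of the two sides at B3LYP-D3(BJ)/def2-SVP in the gas phase.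

Every further level is a single point on those optimised structures. Take the closest name: the single points yield a barrier in electronic energy above the separated molecules at B3LYP/6-31G(d)//B3LYP-D3(BJ)/def2-SVP in the gas phase that comes to 26.5 kcal/mol. How large is the shift? Here, in electronic energy in the gas phase, the change from B3LYP-D3(BJ)/def2-SVP to B3LYP/6-31G(d)//B3LYP-D3(BJ)/def2-SVP raises the barrier, counted from the separated molecules, by 11.5 kcal/mol. The step then shows a reaction energy of -26.7 kcal/mol in electronic energy between the separate, relaxed molecules of the two sides at B3LYP/6-31G(d)//B3LYP-D3(BJ)/def2-SVP in the gas phase.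

Keep that basis set and change the functional, and you find a barrier in electronic energy above the separated molecules at M06-2X/6-31G(d)//B3LYP-D3(BJ)/def2-SVP in the gas phase that comes to 17.0 kcal/mol. As for the shift, in electronic energy in the gas phase, the change from B3LYP-D3(BJ)/def2-SVP to M06-2X/6-31G(d)//B3LYP-D3(BJ)/def2-SVP raises the barrier, counted from the separated molecules, by 2.0 kcal/mol.

Next come two levels that share a functional. With the first of them, in electronic energy in the gas phase, the change from B3LYP-D3(BJ)/def2-SVP to ωB97X-D/def2-SVP//B3LYP-D3(BJ)/def2-SVP raises the barrier, counted from the separated molecules, by 3.6 kcal/mol. With the second, in electronic energy in the gas phase, the change from B3LYP-D3(BJ)/def2-SVP to ωB97X-D/def2-TZVP//B3LYP-D3(BJ)/def2-SVP raises the barrier, counted from the separated molecules, by 7.5 kcal/mol.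

One level remains, and it returns a barrier in electronic energy above the separated molecules at ωB97M-V/def2-TZVP//B3LYP-D3(BJ)/def2-SVP in the gas phase that comes to 21.7 kcal/mol. And its shift? You read that in electronic energy in the gas phase, the change from B3LYP-D3(BJ)/def2-SVP to ωB97M-V/def2-TZVP//B3LYP-D3(BJ)/def2-SVP raises the barrier, counted from the separated molecules, by 6.7 kcal/mol.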